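How high is the barrier of this step, when one saddle point can be quoted with so many different numbers?

Let us begin with the drawing: `CC[C:6]([CH:1]=[CH2:7])=[CH2:4].c1coc(C[CH:5]=[O:9])c1>>CC[C:6]1=[CH:1][CH2:7][O:9][C@H:5](Cc2ccco2)[CH2:4]1`. In the diene `[CH2:7]=[CH:1][C:6](=[CH2:4])CC`, C6 carries the ethyl group and stands next to the methylene end C4 and to C1, and C1 is joined to the methylene end C7. In the aldehyde `[O:9]=[CH:5]Cc1ccco1`, C5 carries one hydrogen and the furylmethyl group and is double-bonded to O9. The bonds that form are C4-C5 and C7-O9, and they close a ring of six atoms in the product. C6-C1 rises to a double bond. C4-C6 drops to a single bond, C1-C7 drops to a single bond, and C5-O9 drops to a single bond.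

As drawn, from left to right, this step is a hetero-Diels-Alder reaction of a diene with a heterodienophile.

The forecaster reasoned that the aldehyde carried only the furylmethyl group and no activating group. It reasoned that the carbonyl pi bond was strong. It expected a climb above that of ordinary all-carbon cycloadditions with activated alkenes. The forecaster reasoned that pi bonds were traded for two new sigma bonds and a new pi bond between C1 and C6. It expected the lost carbonyl pi bond to trim the gain against an all-carbon cycloaddition. It expected the new carbon-oxygen sigma bond to leave the step clearly downhill.

Now for the numbers. Unless the sentence names something else, read every energy as electronic energy at ωB97M-V/def2-TZVP on geometries from B3LYP-D3(BJ)/def2-SVP in the gas phase and every barrier as measured from the separated molecules. On that convention the saddle point stands at a barrier of 24.0 kcal/mol in electronic energy above the separated molecules at ωB97M-V/def2-TZVP//B3LYP-D3(BJ)/def2-SVP in the gas phase. The blind forecast of 27.0 kcal/mol for the barrier in electronic energy above the separated molecules at ωB97M-V/def2-TZVP//B3LYP-D3(BJ)/def2-SVP in the gas phase came out 3.0 kcal/mol too high.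

The first term beyond the bare electronic energy is the zero-point energy, which brings a barrier of 25.8 kcal/mol in electronic energy with zero-point energy above the separated molecules at ωB97M-V/def2-TZVP//B3LYP-D3(BJ)/def2-SVP in the gas phase. Next comes a barrier of 25.1 kcal/mol in enthalpy above the separated molecules at ωB97M-V/def2-TZVP//B3LYP-D3(BJ)/def2-SVP in the gas phase.

The free energy of activation is the gap in free energy between the saddle point and the separated reactants at a given temperature and standard state.

The harmonic treatment brings a barrier of 38.5 kcal/mol in free energy (harmonic, 1 atm) above the separated molecules at ωB97M-V/def2-TZVP//B3LYP-D3(BJ)/def2-SVP in the gas phase. The treatment of the low modes brings a barrier of 39.8 kcal/mol in free energy (low modes after Grimme, 1 atm) above the separated molecules at ωB97M-V/def2-TZVP//B3LYP-D3(BJ)/def2-SVP in the gas phase. The standard state enters next, with a barrier of 36.6 kcal/mol in free energy (harmonic, 1 M) above the separated molecules at ωB97M-V/def2-TZVP//B3LYP-D3(BJ)/def2-SVP in the gas phase and a barrier of 37.9 kcal/mol in free energy (low modes after Grimme, 1 M) above the separated molecules at ωB97M-V/def2-TZVP//B3LYP-D3(BJ)/def2-SVP in the gas phase.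

Now keep the structures and vary the method: on the geometries optimised at B3LYP-D3(BJ)/def2-SVP, the saddle point's and those of the minima on both sides, the barrier in electronic energy above the separated molecules in the gas phase comes to 18.9 kcal/mol at B3LYP-D3(BJ)/def2-SVP, 17.5 kcal/mol at B3LYP-D3(BJ)/6-31G(d), 21.7 kcal/mol at B3LYP-D3(BJ)/def2-TZVP, 23.2 kcal/mol at ωB97X-D/6-311+G(d,p) and 24.0 kcal/mol at ωB97M-V/def2-TZVP. Taking the shifts one at a time, set against B3LYP-D3(BJ)/def2-SVP, B3LYP-D3(BJ)/6-31G(d)//B3LYP-D3(BJ)/def2-SVP lowers the barrier, counted from the separated molecules, by 1.4 kcal/mol; both barriers are in electronic energy in the gas phase. In the same way, set against B3LYP-D3(BJ)/def2-SVP, B3LYP-D3(BJ)/def2-TZVP//B3LYP-D3(BJ)/def2-SVP raises the barrier, counted from the separated molecules, by 2.8 kcal/mol; both barriers are in electronic energy in the gas phase. Likewise, set against B3LYP-D3(BJ)/def2-SVP, ωB97X-D/6-311+G(d,p)//B3LYP-D3(BJ)/def2-SVP raises the barrier, counted from the separated molecules, by 4.3 kcal/mol; both barriers are in electronic energy in the gas phase.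

That leaves the question of where the step leads. The step shows a -24.8 kcal/mol reaction energy in electronic energy between the minima at the two ends of the path at B3LYP-D3(BJ)/def2-SVP in the gas phase. The path has a -26.9 kcal/mol reaction energy in electronic energy between the minima at the two ends of the path at ωB97M-V/def2-TZVP//B3LYP-D3(BJ)/def2-SVP in the gas phase. The calculation also has a -30.3 kcal/mol reaction energy in electronic energy between the separate, relaxed molecules of the two sides at ωB97M-V/def2-TZVP//B3LYP-D3(BJ)/def2-SVP in the gas phase. On the energy of the whole step, the blind forecast of -17.0 kcal/mol for the reaction energy in electronic energy between the separate, relaxed molecules of the two sides at ωB97M-V/def2-TZVP//B3LYP-D3(BJ)/def2-SVP in the gas phase came out 13.3 kcal/mol too high. The path computed for this step runs through the exo saddle point, though the endo one is lower in energy.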